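Start with the groups around the reacting atoms in `C[C:4]1=[CH:8][CH2:11][CH:2]=[C:3](C(=O)C(F)(F)F)[CH2:6]1>>C[c:4]1[cH:8][cH:11][cH:2][c:3](C(=O)C(F)(F)F)[cH:6]1.[H][H]`. C6 is a ring methylene with a substituted neighbour on each side: C4 carries a methyl group, and C3 carries a trifluoroacetyl group, a ketone carbonyl joined to a trifluoromethyl group. C11 is the other ring methylene, and its neighbours C8 and C2 each carry one hydrogen and no group at all. The reactant `CC1=CCC=C(C(=O)C(F)(F)F)C1` is a ring of six carbons with two ring double bonds and those two substituents. The products are `Cc1cccc(C(=O)C(F)(F)F)c1`, the same six carbons as a benzene ring with both substituents kept, and dihydrogen `[H][H]`.

As drawn, from left to right, this step is a loss of dihydrogen from a cyclohexa-1,4-diene to an arene.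

Now the bookkeeping, atom by atom. One hydrogen leaves each methylene: H11 from C11 and H6 from C6. H11-C11 breaks, C6-H6 breaks and H11-H6 forms. The other hydrogen on each of those carbons stays put, and in the product C11 and C6 are ring carbons with one hydrogen apiece. H11 and H6 share no carbon in the reactant. C11 and C6 are linked through C8 and C4 one way round the ring and through C2 and C3 the other way, three bonds in each direction.

As drawn, the ring keeps its six carbon-carbon connections, and what changes is their order. C11-C8, C11-C2, C4-C6 and C6-C3 are drawn single in the reactant and gain double-bond character. C8-C4 and C3-C2 are the two drawn double bonds and lose double-bond character. In the arene all six ring bonds are drawn alike.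

Note to self on the substituents: the methyl group stays on C4 and the trifluoroacetyl group stays on C3, and none of their own bonds appear among the bonds that change. Both ring bonds at C4 and both ring bonds at C3 do change order. C4 and C3 are each bonded to C6, and in the product that one ring carbon lies between the two substituents.

How far a bond has come means the share that it has made of its change in Wiberg bond order between the path's two ends; energies are electronic, at B3LYP-D3(BJ)/def2-SVP, in the gas phase, counted from the minimum at the reactant end of the path. This step's barrier is 46.5 kcal/mol and its reaction energy +0.3 kcal/mol. The saddle point has H11-H6 at 1.02 Å (bond order 0.44), H11-C11 at 1.53 Å (bond order 0.43) and C6-H6 at 1.49 Å (bond order 0.46). There the three forming and breaking bonds have come 49% of their way on the mean; in its class, 92 steps computed alike, the median is 48% and eight of ten lie between 46% and 48%: this step lies at the upper edge of that span, within a point of its end. Halved at the median of their reaction energies, -2.5 kcal/mol, these steps show a median of 47% at the saddle points of the more downhill half and of 48% in the other half: within a point of each other: in this class the two halves do not part; this step is of the less downhill half. Three classes computed alike, in the order of their median reaction energies, each with that median and with the median of how far the bonds have come at its saddle points: 88 steps of the kind an allylboration of an aldehyde: -35.9 kcal/mol, 38%; 84 steps of the kind a transfer of two hydrogens from formic acid to an imine, drawn as one step: -19.2 kcal/mol, 50%; this step's own class, 92 steps: -2.5 kcal/mol, 48%. Eight of ten or more of the steps of this step's class keep within 2 points of its median; allow for as much on a next step of the class.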